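The forecaster could see the structures, the bonds that change, the level and the medium, and could see no number of the calculation. The structures are these: `C/[CH:3]=[N:7]\[N:6]=[C:9](\C)O>>C[CH:3]1[N:7]=[N:6][C:9]1(C)O`. The open chain runs from C3 through N7 and N6 to C9. C3 carries a methyl group, and C9 carries a methyl group and a hydroxyl group. C9-C3 forms and closes a four-membered ring of C3, N7, N6 and C9. C9-N6 drops to a single bond, C3-N7 drops to a single bond, and N6-N7 rises to a double bond.

The forecaster pictured a thermal four-electron electrocyclization. The two terminal carbons would meet end-on as the pi bond migrated into the nitrogen-nitrogen link. The forecaster judged such a closure to be intrinsically hard. The forecaster reasoned that closure would give up full conjugation and two strong carbon-nitrogen double bonds. The product would be a four-membered ring with a nitrogen-nitrogen double bond inside it. The step should therefore be strongly endothermic, and the transition state should lie well toward the product. The forecaster thought that the methyl and hydroxyl groups would offer no real conjugative relief. The forecaster concluded that the barrier would carry that cost, that the forming carbon-carbon bond would be rather short at the saddle point and that the transition state would be late.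

In the calculation, the path runs in one stage. Energies are given in electronic energy at M06-2X/def2-TZVP//B3LYP-D3(BJ)/def2-SVP in the gas phase, unless something else is named, and a barrier is counted from the minimum at the reactant end of the path. For the ring closure the calculation gives a reaction energy of 17.7 kcal/mol in electronic energy between the minima at the two ends of the path at M06-2X/def2-TZVP//B3LYP-D3(BJ)/def2-SVP in the gas phase. How high is the climb to the saddle point? With the saddle point and the minima on both sides kept as optimised at B3LYP-D3(BJ)/def2-SVP, the barrier in electronic energy above the minimum at the reactant end of the path in the gas phase comes to 66.9 kcal/mol at B3LYP-D3(BJ)/def2-SVP, 65.4 kcal/mol at ωB97M-V/def2-TZVP and 67.7 kcal/mol at M06-2X/def2-TZVP. The blind forecast of 48.0 kcal/mol for the barrier in electronic energy above the minimum at the reactant end of the path at M06-2X/def2-TZVP//B3LYP-D3(BJ)/def2-SVP in the gas phase came out 19.7 kcal/mol too low.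

Now the geometry of the ring-closing bond. The optimised structure of the closed ring has C9-C3 measuring 1.55 Å at the product end of the path. The saddle point has C9-C3 measuring 2.14 Å at the transition state. The forecast of 2.05 Å for C9-C3 came out 0.09 Å too short, which counts as a hit.

What of the electrons at the two closing carbons? The charges are IAO charges and the bond orders are of Wiberg's kind, in the IAO basis, at B3LYP-D3(BJ)/def2-SVP. The pair for C9 is C9 with a charge of 0.33 e at the reactant end of the path and C9 with a charge of 0.29 e at the transition state. The pair for C3 is C3 with a charge of 0.01 e at the reactant end of the path and C3 with a charge of -0.08 e at the transition state.

How far have the bonds come at the saddle point? The ring-closing bond stands at a C9-C3 bond order of 0.50, and C9-C3 has covered 51% of the way to its product bond order. The other three bonds show a C9-N6 bond order of 1.24, an N6-N7 bond order of 1.61 and a C3-N7 bond order of 1.32. On the position of the saddle point along the path, the blind forecast that the transition state would be late does not hold: the saddle point is central.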